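`CC(=O)[C@@H]1[NH:4][CH2:1]1`

Notes to self on the hydrogen shift in the acetyl aziridine. Two bonds to keep an eye on: C1-H1 breaks and N4-H1 forms. That is the whole list of changes.

The reactant is `CC(=O)[C@@H]1[NH:4][CH2:1]1`, a three-membered ring of two carbons and one nitrogen. The acetyl group sits on the ring carbon that carries the stereocentre. C1 is the other ring carbon, the methylene one, and it is bonded directly to N4. H1 therefore travels between two atoms that are already neighbours. The product is `CC(=O)[C@@H]1[NH2+:4][CH-:1]1`: N4 now holds two hydrogens and is drawn with a positive formal charge, C1 keeps one hydrogen and is drawn with a negative formal charge. The ring skeleton and the acetyl group are drawn the same on both sides. The full step reads `CC(=O)[C@@H]1[NH:4][CH2:1]1>>CC(=O)[C@@H]1[NH2+:4][CH-:1]1`.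

Questions I want answered before moving on. How high is the saddle point for moving H1 across? What does it cost to end up at the charge-separated ring? And how does each number depend on the level at which the energy is evaluated?

Convention for these notes: energies are given in electronic energy at B3LYP-D3(BJ)/def2-SVP in the gas phase, unless something else is named, and a barrier is counted from the minimum at the reactant end of the path. The saddle point and both minima were optimised at that level, and every other level below is a single-point energy on those structures.

Starting with the geometry's own level, the hydrogen transfer has a barrier in electronic energy above the minimum at the reactant end of the path at B3LYP-D3(BJ)/def2-SVP in the gas phase that comes to 69.0 kcal/mol. The product end of the path comes with a 51.3 kcal/mol reaction energy in electronic energy between the minima at the two ends of the path at B3LYP-D3(BJ)/def2-SVP in the gas phase.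

Next, the same functional and basis set with the dispersion correction left out. Here the calculation finds a barrier in electronic energy above the minimum at the reactant end of the path at B3LYP/def2-SVP//B3LYP-D3(BJ)/def2-SVP in the gas phase that comes to 69.4 kcal/mol. On the size of that correction, at B3LYP-D3(BJ)/def2-SVP, in electronic energy, the D3(BJ) dispersion term moves the barrier, counted from the minimum at the reactant end of the path, by 0.4 kcal/mol, which counts as about the same. For the two ends of the path this level has a 51.7 kcal/mol reaction energy in electronic energy between the minima at the two ends of the path at B3LYP/def2-SVP//B3LYP-D3(BJ)/def2-SVP in the gas phase.

Then the two levels with the triple-zeta basis set, taken in turn. For the former of them the step shows a barrier in electronic energy above the minimum at the reactant end of the path at M06-2X/def2-TZVP//B3LYP-D3(BJ)/def2-SVP in the gas phase that comes to 70.1 kcal/mol. Set against the geometry's own level, going from B3LYP-D3(BJ)/def2-SVP to M06-2X/def2-TZVP//B3LYP-D3(BJ)/def2-SVP, in electronic energy in the gas phase, raises the barrier, counted from the minimum at the reactant end of the path, by 1.1 kcal/mol. Its value for the charge-separated ring is a 50.8 kcal/mol reaction energy in electronic energy between the minima at the two ends of the path at M06-2X/def2-TZVP//B3LYP-D3(BJ)/def2-SVP in the gas phase.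

The remaining level is the range-separated one. Its single points yield a 50.0 kcal/mol reaction energy in electronic energy between the minima at the two ends of the path at ωB97M-V/def2-TZVP//B3LYP-D3(BJ)/def2-SVP in the gas phase. For the hydrogen transfer itself the same single points yield a barrier in electronic energy above the minimum at the reactant end of the path at ωB97M-V/def2-TZVP//B3LYP-D3(BJ)/def2-SVP in the gas phase that comes to 68.0 kcal/mol.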